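Let us put the step on the board: `CC[C:2](=O)[N:7](C)/[CH:1]=[N:4]/C(C)C>>CC[C:2](=O)[N:4](C(C)C)/[CH:1]=[N:7]/C`. The bonds to name are C2-N4, the new bond, and C2-N7, which breaks. As drawn, from left to right, this step is a 1,3-shift of an acyl group between the two nitrogens of an amidine.

On the left, C2 is the carbonyl carbon, bonded to N7, and N7 also carries a methyl group and C1. C1 bears one hydrogen and is double-bonded to N4, which carries the isopropyl group. On the right, C2 is bonded to N4, the isopropyl group stays on N4, and the methyl group stays on N7. As drawn, N7-C1 rises to a double bond and C1-N4 drops to a single bond.

We have one saddle point to talk about, and several numbers can be quoted for it. How high is it? From where do we start the count? What becomes of the figure when we keep the structures and change the level? And where does the step end?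

We begin by fixing the convention: unless something else is named, barriers are counted from the reactant at its lowest located minimum and given in electronic energy, in the gas phase, at ωB97M-V/def2-TZVP//B3LYP-D3(BJ)/def2-SVP. For this step, the calculation gives a 41.1 kcal/mol barrier at ωB97M-V/def2-TZVP//B3LYP-D3(BJ)/def2-SVP in the gas phase, in electronic energy, above the reactant at its lowest located minimum.

Now the starting point. Does the figure change if we count from the end of the path itself? The same saddle point also carries a 38.2 kcal/mol barrier at ωB97M-V/def2-TZVP//B3LYP-D3(BJ)/def2-SVP in the gas phase, in electronic energy, above the minimum at the reactant end of the path.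

Next we hold the geometries still and vary only the method applied to them. Level after level on the same structures (the saddle point and the minima on both sides, from B3LYP-D3(BJ)/def2-SVP), the barrier in electronic energy above the reactant at its lowest located minimum in the gas phase reads 40.3 kcal/mol at B3LYP-D3(BJ)/def2-SVP, 42.1 kcal/mol at M06-2X/6-311+G(d,p), 38.9 kcal/mol at PBE0-D3(BJ)/def2-SVP and 41.1 kcal/mol at ωB97M-V/def2-TZVP. We write two shifts on the board, each against the level of the geometries. In electronic energy in the gas phase, the change from B3LYP-D3(BJ)/def2-SVP to M06-2X/6-311+G(d,p)//B3LYP-D3(BJ)/def2-SVP raises the barrier, counted from the reactant at its lowest located minimum, by 1.8 kcal/mol. Beside it, in electronic energy in the gas phase, the change from B3LYP-D3(BJ)/def2-SVP to PBE0-D3(BJ)/def2-SVP//B3LYP-D3(BJ)/def2-SVP lowers the barrier, counted from the reactant at its lowest located minimum, by 1.4 kcal/mol.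

And where does the step lead? The path ends at `CCC(=O)N(/C=N/C)C(C)C`, with the acyl group now on the isopropyl-bearing nitrogen. The calculation gives a 3.5 kcal/mol reaction energy at B3LYP-D3(BJ)/def2-SVP in the gas phase, in electronic energy, between the minima at the two ends of the path. The step carries a 4.0 kcal/mol reaction energy at ωB97M-V/def2-TZVP//B3LYP-D3(BJ)/def2-SVP in the gas phase, in electronic energy, between the minima at the two ends of the path.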